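`N#C[c:3]1[cH:1][cH:8]o[cH:9]1.O=[N+]([O-])[CH:2]=[CH2:4]`

Two carbon-carbon bonds have to be made in this step: C8-C2 forms and C9-C4 forms. No bond is broken outright. The partners are the furan `N#C[c:3]1[cH:1][cH:8]o[cH:9]1`, which carries a cyano group on C3, and the nitroalkene `[CH2:4]=[CH:2][N+](=O)[O-]`, whose nitro group stands on C2. C8 and C9 are the two ring carbons next to the furan oxygen. In the drawn structures C8-C1 drops to a single bond, C3-C9 drops to a single bond, and C2-C4 drops to a single bond, while C1-C3 rises to a double bond. The product `N#C[C:3]1=[CH:1][C@@H:8]2O[C@H:9]1[CH2:4][C@H:2]2[N+](=O)[O-]` keeps the oxygen as a bridge between C8 and C9. At the saddle point the reacting atoms form a ring of six atoms, and the approach is exo.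

The saddle point and the minima on both sides were optimised at B3LYP-D3(BJ)/def2-SVP; each of the other levels is a single point on those structures. What remains open is quantitative. How high is the barrier at the level of the optimisation? What do the other levels give for the same saddle point, and how far does each stand from the starting value? On conventions, barriers are counted from the separated molecules; unless something else is named they are given in electronic energy, in the gas phase, at B3LYP-D3(BJ)/def2-SVP.

For the cycloaddition the calculation gives a 14.2 kcal/mol barrier in electronic energy above the separated molecules at B3LYP-D3(BJ)/def2-SVP in the gas phase. With the dispersion term left out, the result is a 21.9 kcal/mol barrier in electronic energy above the separated molecules at B3LYP/def2-SVP//B3LYP-D3(BJ)/def2-SVP in the gas phase. On that term itself, at B3LYP-D3(BJ)/def2-SVP, in electronic energy, the D3(BJ) dispersion term lowers the barrier, counted from the separated molecules, by 7.7 kcal/mol. The next two levels differ in basis set only, and the first of them yields a 13.0 kcal/mol barrier in electronic energy above the separated molecules at B3LYP-D3(BJ)/6-31G(d)//B3LYP-D3(BJ)/def2-SVP in the gas phase. The second yields a 17.5 kcal/mol barrier in electronic energy above the separated molecules at B3LYP-D3(BJ)/def2-TZVP//B3LYP-D3(BJ)/def2-SVP in the gas phase. Two further levels complete the set, beginning with a 14.5 kcal/mol barrier in electronic energy above the separated molecules at M06-2X/6-31G(d)//B3LYP-D3(BJ)/def2-SVP in the gas phase. The remaining one returns an 18.0 kcal/mol barrier in electronic energy above the separated molecules at ωB97X-D/6-311+G(d,p)//B3LYP-D3(BJ)/def2-SVP in the gas phase.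

The reaction energies are a separate matter. The optimisation level finds a reaction energy of -12.1 kcal/mol in electronic energy between the separate, relaxed molecules of the two sides at B3LYP-D3(BJ)/def2-SVP in the gas phase, and the computed value beside it is a reaction energy of -5.0 kcal/mol in electronic energy between the separate, relaxed molecules of the two sides at B3LYP/def2-SVP//B3LYP-D3(BJ)/def2-SVP in the gas phase. The two basis-set variants give a reaction energy of -14.0 kcal/mol in electronic energy between the separate, relaxed molecules of the two sides at B3LYP-D3(BJ)/6-31G(d)//B3LYP-D3(BJ)/def2-SVP in the gas phase and a reaction energy of -7.2 kcal/mol in electronic energy between the separate, relaxed molecules of the two sides at B3LYP-D3(BJ)/def2-TZVP//B3LYP-D3(BJ)/def2-SVP in the gas phase. The other two levels give a reaction energy of -17.6 kcal/mol in electronic energy between the separate, relaxed molecules of the two sides at M06-2X/6-31G(d)//B3LYP-D3(BJ)/def2-SVP in the gas phase and a reaction energy of -15.9 kcal/mol in electronic energy between the separate, relaxed molecules of the two sides at ωB97X-D/6-311+G(d,p)//B3LYP-D3(BJ)/def2-SVP in the gas phase.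

The shifts of the barrier come next, in the same order of levels. Going from B3LYP-D3(BJ)/def2-SVP to B3LYP-D3(BJ)/6-31G(d)//B3LYP-D3(BJ)/def2-SVP, in electronic energy in the gas phase, lowers the barrier, counted from the separated molecules, by 1.2 kcal/mol. Going from B3LYP-D3(BJ)/def2-SVP to B3LYP-D3(BJ)/def2-TZVP//B3LYP-D3(BJ)/def2-SVP, in electronic energy in the gas phase, raises the barrier, counted from the separated molecules, by 3.3 kcal/mol. Going from B3LYP-D3(BJ)/def2-SVP to M06-2X/6-31G(d)//B3LYP-D3(BJ)/def2-SVP, in electronic energy in the gas phase, moves the barrier, counted from the separated molecules, by 0.3 kcal/mol, which counts as about the same. Going from B3LYP-D3(BJ)/def2-SVP to ωB97X-D/6-311+G(d,p)//B3LYP-D3(BJ)/def2-SVP, in electronic energy in the gas phase, raises the barrier, counted from the separated molecules, by 3.7 kcal/mol.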